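Start with the drawings. `C[Si](C)(C)C[C@H:2]1[CH:3]=[CH:4][CH2:5][S:6]1(=O)=O` and `COc1ccccc1[C@@H:2]1[CH:3]=[CH:4][CH2:5][S:6]1(=O)=O` are both five-membered rings in which S6 carries two oxygens and is bonded to C2 and C5, with a double bond between C3 and C4. C5 is a plain methylene, and the one change between the two sits on C2: a (trimethylsilyl)methyl group in one, a 2-methoxyphenyl group in the other. Sulfur dioxide leaves in this step: C2-S6 and C5-S6 break, C2-C3 and C4-C5 rise to double bonds, and C3-C4 drops to a single bond. The group stands on an atom that loses a bond.

The forecaster pictured C2 flattening into the end of the new diene as its bond to sulfur loosened. It reasoned that a group able to support the developing p orbital at C2 should lower the barrier. The forecaster expected the 2-methoxyphenyl ring to conjugate directly with C2 as that carbon flattened. The forecaster thought the (trimethylsilyl)methyl group could help only through its carbon-silicon bond, and that this aid would be weaker. From this the forecaster expected the 2-methoxyphenyl member to have the lower barrier. The forecaster reasoned that the product's conjugation would be only partly developed at the transition state, and it judged the size of the gap from that.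

Energies are given in electronic energy at ωB97M-V/def2-TZVP//B3LYP-D3(BJ)/def2-SVP in the gas phase, unless something else is named, and a barrier is counted from the reactant at its lowest located minimum. The blind forecast that the 2-methoxyphenyl member would have the lower barrier holds: the barrier in electronic energy above the reactant at its lowest located minimum at ωB97M-V/def2-TZVP//B3LYP-D3(BJ)/def2-SVP in the gas phase for the 2-methoxyphenyl member, 29.4 kcal/mol, is lower than that for the (trimethylsilyl)methyl member, 30.6 kcal/mol. On the size of the difference, the blind forecast of 2.5 kcal/mol for the gap by which the 2-methoxyphenyl member would lie below the other, both barriers taken in electronic energy above the reactant at its lowest located minimum at ωB97M-V/def2-TZVP//B3LYP-D3(BJ)/def2-SVP in the gas phase, came out 1.3 kcal/mol too large, which counts as a hit. Read from one member to the other, the barrier in electronic energy above the reactant at its lowest located minimum at ωB97M-V/def2-TZVP//B3LYP-D3(BJ)/def2-SVP in the gas phase of the (trimethylsilyl)methyl member lies 1.2 kcal/mol above that of the 2-methoxyphenyl member.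

Now to the two transition states, one bond at a time. By bond order is meant the Wiberg bond order in the IAO basis, by charge the IAO charge, at B3LYP-D3(BJ)/def2-SVP. The group stands on C2. The bond to ask about next is C2-S6, and beside it C5-S6. At the transition state of the (trimethylsilyl)methyl member, C2-S6 is further along than C5-S6. Turning to the other member, at the transition state of the 2-methoxyphenyl member, C5-S6 is less advanced than C2-S6. On how evenly the two bonds change, the synchronicity at the transition state of the (trimethylsilyl)methyl member, 0.65, is smaller than that at the transition state of the 2-methoxyphenyl member, 0.71. The two members are about the same in the mean share of their change in bond order that the two breaking bonds have made, the charge on C5 and the charge on S6, all at the transition state. At the carbon that carries the group, the charge on C2 at the transition state of the 2-methoxyphenyl member, -0.15 e, is more negative than that at the transition state of the (trimethylsilyl)methyl member, -0.11 e. As for the place of the saddle point along the path, the transition state is central in both members.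

Then comes the end of the step, with the diene and sulfur dioxide apart: the reaction energy in electronic energy between the separate, relaxed molecules of the two sides at ωB97M-V/def2-TZVP//B3LYP-D3(BJ)/def2-SVP in the gas phase for the 2-methoxyphenyl member, 15.6 kcal/mol, and that for the (trimethylsilyl)methyl member, 16.3 kcal/mol, are about the same. The method that produced the geometries has its own pair of barriers: the barrier in electronic energy above the reactant at its lowest located minimum at B3LYP-D3(BJ)/def2-SVP in the gas phase for the 2-methoxyphenyl member, 16.0 kcal/mol, is lower than that for the (trimethylsilyl)methyl member, 17.3 kcal/mol.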